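`CS[C:2](=[S:8])[O:4][c:9]1ccccc1C(F)F>>CS[C:2]([S:8][c:9]1ccccc1C(F)F)=[O:4]`

`COc1cccc[c:9]1[O:4][C:2](SC)=[S:8]>>COc1cccc[c:9]1[S:8][C:2](SC)=[O:4]`

As drawn, from left to right, either reaction is a 1,3 shift of an aryl group from oxygen to sulfur in O-aryl thiono compounds.

What stays the same in the difluoromethyl member and the methoxy member is the reacting core. In each starting molecule a benzene ring is joined through its carbon C9 to oxygen O4, O4 is joined to C2, and C2 carries a double bond to sulfur S8 and a methylthio group. That methylthio group stays on C2 from start to finish as drawn. The ring carbon C9 changes partner: the new bond C9-S8 forms and C9-O4 breaks. Across the same chain of atoms, C2-S8 drops to a single bond and O4-C2 rises to a double bond.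

What differs is one group on the ring: a difluoromethyl group in the difluoromethyl member, a methoxy group in the methoxy member. In each, the group stands on the ring carbon directly next to C9, so it is on no atom that makes or breaks a bond, but one atom away from the carbon that swaps oxygen for sulfur. The other four ring carbons carry hydrogen. Each product has the ring bound through C9 to S8, and S8 bound to C2, where O4 now stands as a carbonyl oxygen beside the methylthio group.

Two barriers that lie 1.0 kcal/mol or less apart count as too close to call; either member's barrier starts from the reactant at its lowest located minimum; every barrier below is an electronic energy at B3LYP-D3(BJ)/def2-SVP; the geometries come from the gas phase for both media.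

The difluoromethyl member's barrier stands at 39.7 kcal/mol and the methoxy member's at 41.5 kcal/mol in the gas phase; the difluoromethyl member's is the lower by 1.8 kcal/mol.

In a conductor-like polarizable continuum model of toluene the barrier is 39.9 kcal/mol for the difluoromethyl member and 41.9 kcal/mol for the methoxy member; the gap is 2.0 kcal/mol, and the lower barrier is the difluoromethyl member's.

The change from the gas phase to the conductor-like model of toluene moves the difluoromethyl member's barrier by +0.2 kcal/mol and the methoxy member's by +0.4 kcal/mol; the methoxy member's barrier less the difluoromethyl member's makes a gap of +1.8 kcal/mol before the change and of +2.0 kcal/mol after, a move of 0.2 kcal/mol.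

With 160 pairs of 145 reactions of this class counted, 0.2 kcal/mol is the median size of a barrier's move and 0.1 kcal/mol that of a gap's; eight of ten gaps move by 0.3 kcal/mol or less; of the 41 pairs with a called gap in the gas phase the order is the same in the conductor-like model of toluene for 33, the other way round for none and too close to call for 8; the class's count takes in this pair too.

When a further pair of the class is taken up, carry the gap over from the gas phase to the conductor-like model of toluene unchanged and allow 0.3 kcal/mol, which covers eight cases of ten; against a gap's 0.1 kcal/mol, a barrier's own median move is 0.2 kcal/mol: twice as much or more; these numbers leave aside how near the continuum model comes to the truth.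

With 0.2 kcal/mol, the move of this pair's gap lies within the allowance of 0.3 kcal/mol; the pair's order holds: the difluoromethyl member has the lower barrier in the gas phase and in the conductor-like model of toluene.

How often such an estimate holds was counted on some computed cases of the class; for further cases it may hold less often.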